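In `[CH2:3]=[S+:6][O-:8].CN(C)C(=O)[C:5]#[CH:4]>>CN(C)C(=O)[C:5]1=[CH:4][CH2:3][S:6][O:8]1`, which bonds have to be made and broken, and how far does the barrier of this step depend on the kind of calculation used for it?

Two bonds have to be made, C3-C4 and O8-C5, and among those drawn on the left, C3-S6 drops to a single bond while C4-C5 goes from triple to double. As drawn, from left to right, this step is a 1,3-dipolar cycloaddition of a sulfine (a thiocarbonyl oxide) to an alkyne.

Let us take the two molecules in turn. The sulfine `[CH2:3]=[S+:6][O-:8]` is a chain of three heavy atoms: C3, S6 and O8. C3 is a methylene end, carrying two hydrogens and joined to S6 by a double bond. S6 holds a formal positive charge and carries O8 by a single bond, and O8 holds a formal negative charge. The two ends of that chain, C3 and O8, are the atoms that take up new partners. The alkyne `[CH:4]#[C:5]C(=O)N(C)C` has a terminal triple bond between C4 and C5. C4 bears one hydrogen. C5 bears the dimethylamide group, attached through its carbonyl carbon, and the nitrogen of that group carries two methyl groups. The carbonyl oxygen and the nitrogen take no part in the bond changes. C3 meets the hydrogen-bearing end of the alkyne, C4, and O8 meets the amide-bearing end, C5.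

What is new in the product `CN(C)C(=O)[C:5]1=[CH:4][CH2:3][S:6][O:8]1` is a five-membered ring of C5, C4, C3, S6 and O8, with the C4-C5 double bond inside it. S6 and O8 are formally uncharged, C3 keeps its two hydrogens, C4 keeps its one, and C5 now bears O8 and the dimethylamide group.

Geometries from B3LYP-D3(BJ)/def2-SVP; on them electronic energies in the gas phase, barriers from the separated molecules. +6.8 kcal/mol: by so much this step's barrier moves from B3LYP-D3(BJ)/def2-SVP, 7.9 kcal/mol, to B3LYP-D3(BJ)/def2-TZVP, 14.7 kcal/mol. In its class, 511 steps computed alike, the same change comes to +8.2 kcal/mol in the median and to between +6.9 kcal/mol and +9.8 kcal/mol in eight of ten: this step lies under the lower end of that span. The barrier at B3LYP-D3(BJ)/def2-SVP with the class's median added came within 1.6 kcal/mol of the barrier at B3LYP-D3(BJ)/def2-TZVP in eight of ten or more of these steps: allow for as much on a next step of the class. Tried on this step: 16.1 kcal/mol expected, 14.7 kcal/mol found at B3LYP-D3(BJ)/def2-TZVP: off by 1.4 kcal/mol, inside the allowance.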